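Bonds to make and break in this one, straight from the drawing: `Clc1ccc[c:7]([N:1]=[N+:4]=[N-:8])[n:3]1>>Clc1ccc[c:7]2[n:1][n:4][n:8][n:3]12`. The step drawn here, read from left to right, is an azide-tetrazole ring closure.

One bond to make: N3-N8. The drawing marks none as gone, and that is worth noting for later, since a ring closure of this sort has nothing leaving. On the left sits a pyridine with two substituents on the carbons flanking ring nitrogen N3: the azide chain on C7, and chlorine on the other flanking carbon. The chain runs from C7 through N1 and N4 out to terminal N8, with a formal plus on N4 and a formal minus on N8. So the new bond joins the far end of the chain to the ring nitrogen. On the right is an isomer of that azide, a fused bicycle with no formal charges drawn anywhere. Its new five-membered ring holds C7, N1, N4, N8 and N3, four nitrogens and one carbon, and shares C7 and N3 with the six-membered ring. N3 is now a bridgehead nitrogen. Written with alternating bonds, the product has C7-N1 as a double bond: the single bond of the azide rises to a double bond, while N1-N4 drops from a double bond to a single bond.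

Both reaction energies are differences between the reactant and the product, each at its lowest located minimum, product side less reactant side; throughout this class one molecule becomes another; a single level serves throughout, B3LYP-D3(BJ)/def2-SVP in the gas phase, for geometries and harmonic frequencies too; each species counts as an ideal gas at 1 atm, 298.15 K. A correction of +2.1 kcal/mol leads from this step's reaction energy of 6.8 kcal/mol in electronic energy to 8.9 kcal/mol in free energy. The number of molecules stays the same, so translation and nearly all rotation carry over: the entropy term alone comes to +1.7 kcal/mol; the rest of the correction, +0.4 kcal/mol, is zero-point energy and thermal enthalpy. Class aside, over 14,077 computed steps in which one molecule becomes another, none larger than 26 non-hydrogen atoms, the corrections have their median at 0.0 kcal/mol; -1.7 kcal/mol to +2.8 kcal/mol holds four in five; where no class is known, nothing is added to the electronic reaction energy; keep a margin of 2.8 kcal/mol. Among 401 counted steps of this class the median correction is +2.2 kcal/mol; +1.9 kcal/mol to +2.7 kcal/mol holds four in five; this step lies inside that range. On a further step of the class the estimate of the reaction energy in free energy is its electronic reaction energy plus 2.2 kcal/mol, give or take 0.5 kcal/mol, as far as that range reaches from the median; what the margin covers is the correction's spread, not the error of a reaction energy. Here the rule by the count of molecules leaves 6.8 kcal/mol as it stands, and the calculation gives 8.9 kcal/mol: a gap of 2.1 kcal/mol, inside that rule's margin of 2.8 kcal/mol. The class's rule, worked likewise: 6.8 kcal/mol plus 2.2 kcal/mol gives 9.0 kcal/mol, 0.1 kcal/mol from the computed 8.9 kcal/mol, inside the class's margin of 0.5 kcal/mol; on this step the class's rule is the closer of the two.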